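`CC(C)[C:9](=O)[O:3]/[CH:7]=[CH:4]\[CH:6]=[N:2]\C>>CC(C)[C:9](=O)[N:2](C)/[CH:6]=[CH:4]\[CH:7]=[O:3]`

`C[Si](C)(C)C[C:9](=O)[O:3]/[CH:7]=[CH:4]\[CH:6]=[N:2]\C>>C[Si](C)(C)C[C:9](=O)[N:2](C)/[CH:6]=[CH:4]\[CH:7]=[O:3]`

As drawn, from left to right, either reaction is a 1,5-shift of an acyl group from oxygen to nitrogen.

The single change between the two structures is the group on the carbonyl carbon C9: an isopropyl group in the isopropyl member, a (trimethylsilyl)methyl group in the (trimethylsilyl)methyl member. In the isopropyl group, the atom attached to C9 is a methine carbon bearing two methyl groups; in the (trimethylsilyl)methyl group, it is a methylene carbon, which links C9 to silicon. Each reactant is an open-chain enol ester that also holds an imine: the acyl carbon C9 is attached through O3 to C7, C7 is double-bonded to C4, C4 is bonded to C6, and C6 is double-bonded to N2, which carries a methyl group. In both reactions, the new bond N2-C9 forms and O3-C9 breaks. Along the chain, C7-O3 rises to a double bond, C4-C7 drops to a single bond, C6-C4 rises to a double bond and N2-C6 drops to a single bond. C9 is an atom that gains one bond and loses another, and the varied group sits directly on it. No atom of that group belongs to a bond that forms or breaks. Each product is an open-chain aldehyde, with O3 double-bonded to C7, and an amide at N2, which bears the methyl group, the acyl group and C6.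

A barrier means, for both members, the height above the reactant at its lowest located minimum; the geometries come from B3LYP-D3(BJ)/def2-SVP for both kinds of energy, the harmonic frequencies from the same level; the barriers are given at B3LYP-D3(BJ)/def2-SVP, in the gas phase, all of them; gaps of 1.0 kcal/mol or less are left uncalled; 298.15 K and 1 atm, ideal gas, are the conditions of the free energies.

The isopropyl member comes to a barrier of 11.7 kcal/mol in electronic energy, the (trimethylsilyl)methyl member to one of 13.7 kcal/mol; between the two lies a gap of 2.0 kcal/mol, the isopropyl member being the lower.

The barriers in free energy are 14.3 kcal/mol for the isopropyl member and 15.9 kcal/mol for the (trimethylsilyl)methyl member: the two lie 1.6 kcal/mol apart, and the isopropyl member has the lower barrier.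

With the change of the kind of energy the isopropyl member's barrier moves by +2.6 kcal/mol and the (trimethylsilyl)methyl member's by +2.2 kcal/mol; the gap between the two, counted as the (trimethylsilyl)methyl member's barrier less the isopropyl member's, changes from +2.0 kcal/mol to +1.6 kcal/mol, by 0.4 kcal/mol.

With 171 pairs of 150 reactions of this class counted, the median size of a barrier's move is 2.2 kcal/mol, that of a gap's move 0.4 kcal/mol; 1.0 kcal/mol or less is the move of eight gaps in ten; counted over the 103 pairs whose gap is called in electronic energy: the same order in free energy in 92, the other order in none, too close to call in 11; the count takes in this pair too.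

When a further pair of the class is taken up, the estimate of the gap in free energy is the gap in electronic energy, to within 1.0 kcal/mol in eight cases of ten; against a gap's 0.4 kcal/mol, a barrier's own median move is 2.2 kcal/mol: twice as much or more; what is counted is what the change of the kind of energy does to a pair's gap, not the error of the harmonic treatment.

Here the gap moves by 0.4 kcal/mol, which is within the allowance of 1.0 kcal/mol; the pair's order holds: the isopropyl member has the lower barrier in electronic energy and in free energy.

How often such an estimate holds was counted on some computed cases of the class; for further cases it may hold less often.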